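Take the two partners as drawn, `C[CH:3]=[N+:2]=[N-:5]` and `CO[C:6](C)=[CH2:9]`. In the molecule with the two nitrogens, C3 carries a methyl group and one hydrogen and is doubly bonded to N2, which bears the positive formal charge; N5, at the far end, bears the negative one. In the alkene, C6 carries a methoxy group and a methyl group, while C9, at the other end of the double bond, is a methylene end with two hydrogens. The product side is `CO[C@:6]1(C)[C@H:3](C)[N:2]=[N:5][CH2:9]1`. C3 is joined to C6 and N5 to C9, so a ring of five atoms closes, holding both nitrogens and three carbons.

As drawn, from left to right, this step is a 1,3-dipolar cycloaddition of a diazo compound to an alkene.

Reading the drawing, C3-C6 forms and N5-C9 forms as new bonds. C3-N2 drops to a single bond, and so does C6-C9. The drawing stops there, and the questions for a chemist planning this step are plain ones. How high is the saddle point between these two sides? How much energy comes free on the way to the ring? And how far does each number differ from one level to another?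

The saddle point and the minima on both sides were optimised at B3LYP-D3(BJ)/def2-SVP, and the other levels below are single points on those geometries. The level is B3LYP-D3(BJ)/def2-SVP in the gas phase, the energies are given in electronic energy and a barrier is counted from the separated molecules, unless something else is named. The climb to the saddle point comes out as a barrier of 17.3 kcal/mol above the separated molecules, in electronic energy at B3LYP-D3(BJ)/def2-SVP in the gas phase. For the whole step, the calculation arrives at a reaction energy that comes to -27.6 kcal/mol between the separate, relaxed molecules of the two sides, in electronic energy at B3LYP-D3(BJ)/def2-SVP in the gas phase.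

Now the single points, taken in turn, beginning with the level whose name starts like that of the geometry's own. On those structures, B3LYP/6-31G(d) places the saddle point at a barrier of 23.9 kcal/mol above the separated molecules, in electronic energy at B3LYP/6-31G(d)//B3LYP-D3(BJ)/def2-SVP in the gas phase. The ring product comes with a reaction energy that comes to -23.5 kcal/mol between the separate, relaxed molecules of the two sides, in electronic energy at B3LYP/6-31G(d)//B3LYP-D3(BJ)/def2-SVP in the gas phase. How far apart do the two barriers stand? Set against B3LYP-D3(BJ)/def2-SVP, B3LYP/6-31G(d)//B3LYP-D3(BJ)/def2-SVP raises the barrier, counted from the separated molecules, by 6.6 kcal/mol; both barriers are in electronic energy in the gas phase.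

One more single point remains. Here the saddle point stands at a barrier of 21.3 kcal/mol above the separated molecules, in electronic energy at ωB97M-V/def2-TZVP//B3LYP-D3(BJ)/def2-SVP in the gas phase. The ring product comes with a reaction energy that comes to -33.8 kcal/mol between the separate, relaxed molecules of the two sides, in electronic energy at ωB97M-V/def2-TZVP//B3LYP-D3(BJ)/def2-SVP in the gas phase. And the distance from the geometry's own level? Set against B3LYP-D3(BJ)/def2-SVP, ωB97M-V/def2-TZVP//B3LYP-D3(BJ)/def2-SVP raises the barrier, counted from the separated molecules, by 4.0 kcal/mol; both barriers are in electronic energy in the gas phase.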